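Start with me at the reactant end, where every bond is still as drawn. You have two molecules. One is `CC(=O)[CH:3]=[N+:5]=[N-:7]`, a chain in which C3 carries an acetyl group and is joined to N5, which in turn is joined to the terminal N7; as drawn, N5 bears the positive formal charge and N7 the negative one. The other is `CC/[CH:2]=[CH:4]/C=O`, with a double bond between C2, which carries the ethyl group, and C4, which carries the aldehyde group. The product is `CC[C@@H:2]1[C@H:3](C(C)=O)[N:5]=[N:7][C@H:4]1C=O`.

What has to happen to get there? Two bonds form: C3-C2 is a new bond between carbons, and N7-C4 is a new bond from nitrogen to carbon. C2-C4 drops to a single bond, and so does C3-N5. Count the ring of the product: C2, C3, N5, N7, C4, five members. The reacting atoms at the saddle point make up that same set of five.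

Now the open questions. Where on the path does the transition state lie? How high is it? And how do the two new bonds compare when you get there?

Two conventions are needed to follow the path. On the bonds, bond orders are Wiberg bond orders in the IAO basis and charges are IAO charges. On the energies, unless something else is named, an energy here is an electronic energy at B3LYP-D3(BJ)/def2-SVP in the gas phase, and a barrier is counted from the complex of the two partners.

Look at the two gaps that must close, from C3 to C2 and from N7 to C4, near the start of the stretch. In the calculation, 3% into the stretch of the path in which the bonds change, the electronic energy at B3LYP-D3(BJ)/def2-SVP in the gas phase stands at 9.1 kcal/mol above the complex of the two partners; C3-C2 is 2.59 Å long (bond order 0.08), N7-C4 is 2.70 Å long (0.04).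

Where is the top? The computed path says that the transition state comes at 41% of the stretch of the path in which the bonds change. How is that to be judged? Judged by how far the bond changes have come, the transition state is early. And the two new bonds there? The bond orders show that at the transition state, N7-C4 is less advanced than C3-C2.

You can also mark each bond along the path by its own midpoint. For the carbon-carbon bond, C3-C2 is half changed at 43% of the stretch of the path in which the bonds change. For the nitrogen-carbon bond, N7-C4 is half changed at 60% of that stretch. Is there any stop on the way, an intermediate? According to the computed profile, the path runs in one stage.

Next, go past the top and look at the same two distances again, keeping an eye on the energy as well. On the product side, 75% into the stretch of the path in which the bonds change, the electronic energy at B3LYP-D3(BJ)/def2-SVP in the gas phase stands at 4.8 kcal/mol above the complex of the two partners; C3-C2 is 1.64 Å long (bond order 0.89), N7-C4 is 2.00 Å long (0.63).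

That leaves the height. How much does the climb cost? The path's own level yields a barrier in electronic energy above the complex of the two partners at B3LYP-D3(BJ)/def2-SVP in the gas phase that comes to 19.3 kcal/mol. On the same geometries, a second level gives a barrier in electronic energy above the complex of the two partners at ωB97M-V/def2-TZVP//B3LYP-D3(BJ)/def2-SVP in the gas phase that comes to 20.8 kcal/mol.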